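Which groups sit on or next to the reacting atoms? Only the drawings can be trusted at this stage. One reaction is `FC(F)(F)[C:7]([CH:3]=[C:6]=[O:9])=[O:10].CS[C:8]#[CH:5]>>CS[c:8]1[o:10][c:7](C(F)(F)F)[cH:3][c:6](=[O:9])[cH:5]1`, the other `C[C:7](=[O:10])[CH:3]=[C:6]=[O:9].CS[C:8]#[CH:5]>>CS[c:8]1[o:10][c:7](C)[cH:3][c:6](=[O:9])[cH:5]1`. C7 bears the trifluoromethyl group in the one and the methyl group in the other, and nothing else differs. The methylthio group sits on C8 in both. The two bonds that form are O10-C8 and C6-C5. C7 stands in neither of them, but it is bonded to O10 and to C3, so the change sits next to a reacting atom. The trifluoromethyl product `CSc1cc(=O)cc(C(F)(F)F)o1` has a six-membered ring.

What should such a group do? From the structures alone one would expect electrons to flow from the alkyne into the partner holding C7. The forecaster reasoned that a group on C7 would change how much negative charge the atoms O10, C7, C3 and C6 could accept. The methyl group should slightly raise the accepting orbital, while the trifluoromethyl group should lower it by induction. The forecaster thought that the trifluoromethyl group would also stabilise the charge building on O10 and C7. The forecaster expected the trifluoromethyl member to have the lower barrier, and it guessed a size for the gap.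

The level is ωB97M-V/def2-TZVP//B3LYP-D3(BJ)/def2-SVP in the gas phase and the energies are given in electronic energy, unless something else is named; a barrier is counted from the separated molecules. The blind forecast that the trifluoromethyl member would have the lower barrier holds: the barrier in electronic energy above the separated molecules at ωB97M-V/def2-TZVP//B3LYP-D3(BJ)/def2-SVP in the gas phase for the trifluoromethyl member, 9.8 kcal/mol, is lower than that for the methyl member, 13.7 kcal/mol. Now the size of the gap. The blind forecast of 3.0 kcal/mol for the gap by which the trifluoromethyl member would lie below the other, both barriers taken in electronic energy above the separated molecules at ωB97M-V/def2-TZVP//B3LYP-D3(BJ)/def2-SVP in the gas phase, came out 0.9 kcal/mol too small, which counts as a hit. The barrier in electronic energy above the separated molecules at ωB97M-V/def2-TZVP//B3LYP-D3(BJ)/def2-SVP in the gas phase of the methyl member lies 3.9 kcal/mol above that of the trifluoromethyl member.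

The transition states come next. By bond order is meant the Wiberg bond order in the IAO basis, at B3LYP-D3(BJ)/def2-SVP. The group stands on C7, and O10 is bonded to C7. Then comes the question of O10-C8, with C6-C5 beside it. The two members are about the same in the mean share of their change in bond order that the two forming bonds have made, the share of its change in bond order that O10-C8 has made and the synchronicity, all at the transition state.

How far has C6-C5 come in each member? C6-C5 has made 28% of its change in bond order at the transition state of the trifluoromethyl member, and C6-C5 has made 33% of its change in bond order at the transition state of the methyl member. Within each member, how do the two forming bonds stand against each other? C6-C5 is further along than O10-C8 at the transition state of the trifluoromethyl member, and C6-C5 is further along than O10-C8 at the transition state of the methyl member. Where on the path does the saddle point lie? The transition state is early in both members.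

Where does the step end? The reaction energy in electronic energy between the separate, relaxed molecules of the two sides at ωB97M-V/def2-TZVP//B3LYP-D3(BJ)/def2-SVP in the gas phase for the trifluoromethyl member, -57.1 kcal/mol, and that for the methyl member, -56.8 kcal/mol, are about the same.

How do the two barriers stand at the level of the geometries? The barrier in electronic energy above the separated molecules at B3LYP-D3(BJ)/def2-SVP in the gas phase for the trifluoromethyl member, 2.1 kcal/mol, is lower than that for the methyl member, 5.4 kcal/mol.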